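What does the opening of this four-membered ring do to its bonds, and what barrier does the step have? As drawn in `C=C1[CH-:1][C@@H:2](C(N)=O)[NH2+:4]1>>C=C(/[CH:1]=[CH:2]/C(N)=O)[NH2:4]`, C2 carries a primary amide group and one hydrogen, C1 carries one hydrogen and the formal negative charge, and N4 carries two hydrogens and the formal positive charge. Sorted by what happens to the bonds, this step stands with steps that start from one molecule, from a public data set, recomputed alike, in which likewise a carbon-nitrogen bond breaks and a carbon-carbon single bond becomes a double bond. Of a structure only the changing bonds, and which of them have an atom in common, decide on membership; 10 non-hydrogen atoms is the largest member's size. The reactant is a four-membered ring of N4, C2, C1 and one unlabelled carbon, and its two formal charges cancel. That unlabelled carbon bears an exocyclic methylene group and is bonded to both C1 and N4. C2 is a stereocentre, bonded to N4, C1 and the amide carbon. In the step N4-C2 breaks, which opens the ring between the nitrogen and the amide-bearing carbon. C2-C1 rises to a double bond, drawn trans: on it, C2 bears the amide group and C1 bears the unlabelled carbon. N4 is now a neutral amino group on that carbon, and the product is an open-chain diene with no formal charges, in which C2 is no longer a stereocentre. Electronic energies in the gas phase, barriers from the minimum at the reactant end of the path; both levels on geometries from B3LYP-D3(BJ)/def2-SVP. +3.1 kcal/mol: by so much this step's barrier moves from B3LYP-D3(BJ)/def2-SVP, 7.7 kcal/mol, to ωB97M-V/def2-TZVP, 10.8 kcal/mol. For that change the class's median is +2.2 kcal/mol over 87 steps computed alike; eight of ten lie between +0.6 kcal/mol and +4.3 kcal/mol; this step lies inside that span. For a next step computed alike expect the barrier at ωB97M-V/def2-TZVP within 2.1 kcal/mol of its barrier at B3LYP-D3(BJ)/def2-SVP plus the class's median: it held in eight of ten or more of these steps. If nothing is added, this step's barrier at B3LYP-D3(BJ)/def2-SVP is 3.1 kcal/mol off the one at ωB97M-V/def2-TZVP; once the median is added the distance is 0.9 kcal/mol (the sum: 9.9 kcal/mol): within the allowance. The 87 steps counted include this step.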